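`C=[N:9][C:7](N)(O)[CH2:2][OH:6]`

Start with a ring of four atoms, the one that C2, N9, C7 and O6 form at the saddle point of this step: `C=[N:9][C:7](N)(O)[CH2:2][OH:6]>>C=[N:9][CH2:2][C:7](N)(O)[OH:6]`. The class of this step gathers steps that start from one molecule, drawn from two public data sets and recomputed at one level, in each of which, as here, a carbon-nitrogen bond forms, a carbon-oxygen bond forms, a carbon-nitrogen bond breaks and a carbon-oxygen bond breaks. The class takes in which changing bonds share an atom and leaves out all else in a structure; in size the members go up to 9 non-hydrogen atoms.

What molecule do you start from? Take the reactant, `C=[N:9][C:7](N)(O)[CH2:2][OH:6]`, and read it from the left. A methylene end is double-bonded to N9, and N9 has a single bond to C7. What else does C7 carry? You find three other substituents there: an amino group, a hydroxyl group and C2. C2 is a methylene carbon, and it bears a second hydroxyl group, whose oxygen is O6. Now look at the two bonds that are lost. C2-O6 breaks, which takes the hydroxyl group off C2. C7-N9 breaks, which takes the imine nitrogen off C7. What takes their place? C2-N9 forms, and C7-O6 forms. In the product, `C=[N:9][CH2:2][C:7](N)(O)[OH:6]`, C2 bears N9 and its two hydrogens, and C7 bears two hydroxyl groups and the amino group.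

The two barriers told here count from the minimum at the reactant end of the path; in this class one molecule passes through the saddle point; all at B3LYP-D3(BJ)/def2-SVP in the gas phase, the geometries and harmonic frequencies too. No vibration is ever at rest; what all of them keep at absolute zero is the zero-point energy, and its change enters the barrier. With zero-point energy the barrier of this step reads 79.5 kcal/mol, in electronic energy 83.9 kcal/mol: they differ by the correction, -4.4 kcal/mol. Counted over 104 of the class's steps, the correction has a median of -4.0 kcal/mol; the middle four fifths reach from -4.6 kcal/mol to -2.8 kcal/mol; the step told here lies inside that range. Taking 4.0 kcal/mol off the electronic barrier of each of these steps gave the one with zero-point energy to within 1.2 kcal/mol in at least four cases in five: the margin to keep. 83.9 kcal/mol less 4.0 kcal/mol leaves 79.9 kcal/mol; computed: 79.5 kcal/mol; the gap, 0.4 kcal/mol, lies inside the margin.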